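Take the reaction as drawn: `[CH:8]#[N+:7][NH-:6].CCC/[CH:9]=[CH:3]\C>>CCC[C@H:9]1[NH:6][N:7]=[CH:8][C@H:3]1C`. C8 carries one hydrogen and is bonded to N7, and N6 at the other end of the chain carries one hydrogen too. N7 bears a formal positive charge and N6 a formal negative one. On the alkene, C3 bears a methyl group and C9 a propyl group, and the two groups stand cis.

Which bonds must change? C8-C3 forms and N6-C9 forms, so a ring of five atoms closes. C3-C9 drops to a single bond in the same step. C8-N7 is drawn triple on the left and double on the right. As drawn, from left to right, this step is a 1,3-dipolar cycloaddition of a nitrile imine to an alkene.

What might one expect from these structures? The forecaster thought that a dipole with no substituent on either end would be small, reactive and poorly stabilized. The forecaster expected the alkyl groups on both alkene carbons to raise the barrier somewhat above that of a terminal alkene. The forecaster reasoned that two strong sigma bonds would replace a pi bond and a high-energy dipole. The forecaster concluded that the step should release a large amount of energy.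

How high is the saddle point? What follows is electronic energy at ωB97M-V/def2-TZVP on geometries from B3LYP-D3(BJ)/def2-SVP in the gas phase, with each barrier counted from the separated molecules, wherever nothing else is named. The calculation puts the step at a barrier of 9.2 kcal/mol above the separated molecules, in electronic energy at ωB97M-V/def2-TZVP//B3LYP-D3(BJ)/def2-SVP in the gas phase. The blind forecast of 14.0 kcal/mol for the barrier in electronic energy above the separated molecules at ωB97M-V/def2-TZVP//B3LYP-D3(BJ)/def2-SVP in the gas phase came out 4.8 kcal/mol too high.

Does the figure depend on where the count starts? The two partners form a complex at the reactant end of the path, and this minimum offers a second zero. That second zero yields a barrier of 13.6 kcal/mol above the complex of the two partners, in electronic energy at ωB97M-V/def2-TZVP//B3LYP-D3(BJ)/def2-SVP in the gas phase. Counted from the complex of the two partners the barrier in electronic energy at B3LYP-D3(BJ)/def2-SVP in the gas phase is 5.8 kcal/mol higher than counted from the separated molecules. The depth of the complex is no sharp number here: in a double-zeta basis close partners borrow each other's basis functions, and that lowers both the complex and the transition state by a few kcal/mol against the separated molecules.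

What happens when the method changes? The structures stay as they are, and the energy alone is taken anew. The starting value is a barrier of 6.1 kcal/mol above the separated molecules, in electronic energy at B3LYP-D3(BJ)/def2-SVP in the gas phase. From that value, going from B3LYP-D3(BJ)/def2-SVP to B3LYP-D3(BJ)/def2-TZVP//B3LYP-D3(BJ)/def2-SVP, in electronic energy in the gas phase, raises the barrier, counted from the separated molecules, by 2.1 kcal/mol. A second comparison runs along the same lines: going from B3LYP-D3(BJ)/def2-SVP to ωB97X-D/def2-SVP//B3LYP-D3(BJ)/def2-SVP, in electronic energy in the gas phase, raises the barrier, counted from the separated molecules, by 2.8 kcal/mol. For the third method, going from B3LYP-D3(BJ)/def2-SVP to PBE0-D3(BJ)/def2-SVP//B3LYP-D3(BJ)/def2-SVP, in electronic energy in the gas phase, moves the barrier, counted from the separated molecules, by 0.3 kcal/mol: the two values count as about the same.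

Where does the step lead? The first figure is a reaction energy of -56.4 kcal/mol between the minima at the two ends of the path, in electronic energy at B3LYP-D3(BJ)/def2-SVP in the gas phase. The path ends with a reaction energy of -63.8 kcal/mol between the minima at the two ends of the path, in electronic energy at ωB97M-V/def2-TZVP//B3LYP-D3(BJ)/def2-SVP in the gas phase. The two sides stand at a reaction energy of -68.2 kcal/mol between the separate, relaxed molecules of the two sides, in electronic energy at ωB97M-V/def2-TZVP//B3LYP-D3(BJ)/def2-SVP in the gas phase. The blind forecast of -60.0 kcal/mol for the reaction energy in electronic energy between the separate, relaxed molecules of the two sides at ωB97M-V/def2-TZVP//B3LYP-D3(BJ)/def2-SVP in the gas phase came out 8.2 kcal/mol too high.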